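`C[C:1]1=[N+:9]([O-:7])CCC1.CC(=O)[C:4](C)=[CH2:8]`

The ring in which the bonds change has five atoms, C1, N9, O7, C8 and C4, and the step draws them like this: `C[C:1]1=[N+:9]([O-:7])CCC1.CC(=O)[C:4](C)=[CH2:8]>>CC(=O)[C@:4]1(C)[C@:1]2(C)CCC[N:9]2[O:7][CH2:8]1`. On the left, C1 carries a methyl group and stands double-bonded to N9; N9 bears the positive charge and O7, bonded to it, the negative one. In the other partner, C4 carries a methyl group and an acetyl group and is double-bonded to the methylene end C8.

What changes across the ring? Two bonds form, C1-C4 and O7-C8, and C1-N9 and C4-C8 each drop to a single bond. The step drawn here, read from left to right, is a 1,3-dipolar cycloaddition of a nitrone to an alkene. The saddle point between the two ends is endo, with acetyl as the reference group, and s-cis.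

How high is that saddle point, and is its height one number or several? From which zero is it counted, and what becomes of it under other levels and media? A height needs a convention: unless something else is named, an energy here is an electronic energy at ωB97M-V/def2-TZVP on geometries from B3LYP-D3(BJ)/def2-SVP in the gas phase and a barrier is counted from the separated molecules. In the calculation, this step has a barrier that comes to 9.2 kcal/mol above the separated molecules, in electronic energy at ωB97M-V/def2-TZVP//B3LYP-D3(BJ)/def2-SVP in the gas phase.

What other starting point is there? The two partners also form a complex, a minimum at the reactant end of the path. The same saddle point then carries a barrier that comes to 15.3 kcal/mol above the complex of the two partners, in electronic energy at ωB97M-V/def2-TZVP//B3LYP-D3(BJ)/def2-SVP in the gas phase. How far apart do the two zeros lie? Counted from the complex of the two partners the barrier in electronic energy at B3LYP-D3(BJ)/def2-SVP in the gas phase is 9.7 kcal/mol higher than counted from the separated molecules. One caution: in a basis of this size each partner borrows the other's basis functions once the two are close, which lowers the complex and the transition state by a few kcal/mol against the separated molecules (basis-set superposition).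

What do other levels make of the same structures? On the geometries optimised at B3LYP-D3(BJ)/def2-SVP, the saddle point's and those of the minima on both sides, the barrier in electronic energy above the separated molecules in the gas phase comes to 4.8 kcal/mol at B3LYP-D3(BJ)/def2-SVP, 9.3 kcal/mol at M06-2X/def2-TZVP, 8.9 kcal/mol at PBE0-D3(BJ)/def2-TZVP and 9.2 kcal/mol at ωB97M-V/def2-TZVP. Each shift can be read against the level of the geometries. Set against B3LYP-D3(BJ)/def2-SVP, M06-2X/def2-TZVP//B3LYP-D3(BJ)/def2-SVP raises the barrier, counted from the separated molecules, by 4.5 kcal/mol; both barriers are in electronic energy in the gas phase. In the same way, set against B3LYP-D3(BJ)/def2-SVP, PBE0-D3(BJ)/def2-TZVP//B3LYP-D3(BJ)/def2-SVP raises the barrier, counted from the separated molecules, by 4.1 kcal/mol; both barriers are in electronic energy in the gas phase.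

What does a surrounding medium do to the count? For the first model, the barrier, counted from the separated molecules, rises by 4.4 kcal/mol on the way from the gas phase into a conductor-like polarizable continuum model of acetonitrile, at B3LYP-D3(BJ)/def2-SVP, in electronic energy. Next, the barrier, counted from the separated molecules, rises by 4.2 kcal/mol on the way from the gas phase into the SMD (solvation model based on density) continuum model of acetonitrile, at B3LYP-D3(BJ)/def2-SVP, in electronic energy. The third case reads alike in form: the barrier, counted from the separated molecules, rises by 2.3 kcal/mol on the way from the gas phase into a conductor-like polarizable continuum model of toluene, at B3LYP-D3(BJ)/def2-SVP, in electronic energy. For the fourth, the barrier, counted from the separated molecules, rises by 3.3 kcal/mol on the way from the gas phase into the SMD (solvation model based on density) continuum model of toluene, at B3LYP-D3(BJ)/def2-SVP, in electronic energy.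

Where does the step lead? In `CC(=O)[C@@:4]1(C)[CH2:8][O:7][N:9]2CCC[C@:1]21C` the five-membered ring stands closed, with C1-C4 and O7-C8 as its new bonds. The path ends with a reaction energy that comes to -5.5 kcal/mol between the minima at the two ends of the path, in electronic energy at B3LYP-D3(BJ)/def2-SVP in the gas phase. The step also shows a reaction energy that comes to -14.5 kcal/mol between the minima at the two ends of the path, in electronic energy at ωB97M-V/def2-TZVP//B3LYP-D3(BJ)/def2-SVP in the gas phase.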